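A: Begin with what the forecaster could see: the drawn reaction `C[SiH:1](C)[C@@H:9]1[CH:4]=[CH:8][CH:3]=[C:7]1CC#N>>C[SiH:1](C)[C@H:4]1[CH:9]=[C:7](CC#N)[CH:3]=[CH:8]1`, the list of bonds that change, the level, the medium and the question asked. It saw no number from the calculation.

B: What can anyone read off that drawing?

A: The drawn molecule has a five-membered ring. The dimethylsilyl group stands on C9, the saturated carbon of that ring. C9 is bonded to C4 on one side and to C7 on the other, and C7 bears the cyanomethyl group. On the right of the arrow the silicon group stands on C4, and C9 has become an alkene carbon. Si1-C9 breaks and Si1-C4 forms. C9-C7 rises to a double bond, as does C8-C3. C4-C8 drops to a single bond, as does C3-C7. As drawn, from left to right, this step is a [1,5]-sigmatropic shift of a silyl group around a cyclopentadiene ring.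

B: What did the forecaster make of the height of the barrier?

A: The forecaster reasoned that a silyl shift around this ring would be easy. It thought silicon would bind well to a delocalised ring through a diffuse, polarisable bonding orbital. It thought the carbon-silicon bond would be weak and long enough to be partly made and partly broken with ease.

B: And the cyanomethyl group on C7?

A: The forecaster judged it a mildly electron-withdrawing, insulated group. It expected that group to stabilise slightly the somewhat anionic character of the ring at the saddle point. It expected the barrier to sit a little below that of an unsubstituted ring.

B: What shape of saddle point did it picture?

A: The forecaster pictured the silicon partly bonded to C9 and C4 at once. It expected a central transition state. It expected both contacts to be stretched, with Si1-C4 marginally longer than Si1-C9.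

B: Now the calculation. Take the bond that must break.

A: The path starts from Si1-C9 measuring 1.94 Å at the reactant end of the path. The optimised saddle point has Si1-C9 measuring 2.19 Å at the transition state. The forecast of 2.30 Å for Si1-C9 came out 0.11 Å too long, which counts as a hit.

B: And the bond that must form?

A: The path ends with Si1-C4 measuring 1.93 Å at the product end of the path. Back at the saddle point, the calculation has Si1-C4 measuring 2.21 Å at the transition state. The forecast of 2.40 Å for Si1-C4 came out 0.19 Å too long.

B: How do the two contacts compare at that point?

A: Si1-C4 at the transition state, 2.21 Å, and Si1-C9, 2.19 Å, are about the same. Now the bonding at the saddle point: charges are IAO charges and bond orders are Wiberg bond orders in the IAO basis. The two silicon contacts show an Si1-C4 bond order of 0.36 at the transition state and an Si1-C9 bond order of 0.40.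

B: And the ring, where the double bonds have to move?

A: On the side of the new double bonds the ring has a C9-C7 bond order of 1.31 and a C8-C3 bond order of 1.42. On the side of the old ones it has a C4-C8 bond order of 1.37 and a C3-C7 bond order of 1.44.

B: So where does the saddle point stand along the way?

A: Si1-C4 stands at 45% of its change in bond order, and Si1-C9 stands at 50% of its change in bond order. On average the two forming and breaking bonds stand at 48% of their change in bond order. At the transition state, Si1-C9 and Si1-C4 are about equally far along. The blind forecast that the transition state would be central holds: this is a central transition state.

B: That leaves the energies. What comes first?

A: For all of them, barriers are counted from the minimum at the reactant end of the path; unless something else is named they are given in electronic energy, in the gas phase, at B3LYP-D3(BJ)/def2-SVP. The step comes out with a reaction energy in electronic energy between the minima at the two ends of the path at B3LYP-D3(BJ)/def2-SVP in the gas phase that comes to -1.0 kcal/mol.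

B: And the climb, across functionals?

A: One functional gives a barrier of 10.3 kcal/mol in electronic energy above the minimum at the reactant end of the path at PBE0-D3(BJ)/def2-SVP//B3LYP-D3(BJ)/def2-SVP in the gas phase. Another gives a barrier of 11.0 kcal/mol in electronic energy above the minimum at the reactant end of the path at ωB97M-V/def2-TZVP//B3LYP-D3(BJ)/def2-SVP in the gas phase. With a further functional the figure is a barrier of 12.7 kcal/mol in electronic energy above the minimum at the reactant end of the path at ωB97X-D/def2-SVP//B3LYP-D3(BJ)/def2-SVP in the gas phase.

B: What does a continuum around the molecule do to it?

A: Going from the gas phase to the SMD (solvation model based on density) continuum model of toluene at B3LYP-D3(BJ)/def2-SVP, in electronic energy, moves the barrier, counted from the reactant at its lowest located minimum, by 0.4 kcal/mol, which counts as about the same. Going from the gas phase to the SMD (solvation model based on density) continuum model of acetonitrile at B3LYP-D3(BJ)/def2-SVP, in electronic energy, moves the barrier, counted from the reactant at its lowest located minimum, by 0.6 kcal/mol, which counts as about the same.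

B: And the functional that gave the structures?

A: That one arrives at a barrier of 12.7 kcal/mol in electronic energy above the minimum at the reactant end of the path at B3LYP-D3(BJ)/def2-SVP in the gas phase. The blind forecast of 15.0 kcal/mol for the barrier in electronic energy above the minimum at the reactant end of the path at B3LYP-D3(BJ)/def2-SVP in the gas phase came out 2.3 kcal/mol too high.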